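`N[C:5](=O)[O:2]N[C:7](O)=[O:3]`

A ring of four reacting atoms at the saddle point, C5, O2, C7 and O3, holds every bond that changes in this step: `N[C:5](=O)[O:2]N[C:7](O)=[O:3]>>N[C:5](=O)[O:3][C:7]1(O)N[O:2]1`. The steps classed with this one are steps that start from one molecule, taken from two public data sets and computed anew; they share one pattern of bonds with it: two carbon-oxygen bonds form, a carbon-oxygen bond breaks and a carbon-oxygen double bond becomes a single bond. In the steps of one class the same bonds change and the same ones share an atom; the members have at most 10 non-hydrogen atoms. The reactant is one open-chain molecule with two carbonyl carbons. C5 carries an amino group and a doubly bonded oxygen that bears no label, and its third neighbour is O2. O2 has a nitrogen as its other neighbour. That nitrogen bears one hydrogen and is bonded to C7. C7 carries a hydroxyl group and the doubly bonded O3. In the reactant, O3 has no bond to C5, and O2 has no bond to C7, with the nitrogen standing between O2 and C7. C5-O2 breaks, and C5-O3 forms. C7-O2 forms, and C7-O3 drops to a single bond. What is new in the product is a three-membered ring of C7, O2 and the nitrogen. C7 is now a ring carbon with the hydroxyl group and O3 as its two substituents, O2 is a ring oxygen, and O3 is the bridge to C5, which now bears O3 in place of O2. B3LYP-D3(BJ)/def2-SVP, gas phase, for energies, geometries and harmonic frequencies alike; in this class one molecule passes through the saddle point, and both barriers count from the minimum at the reactant end of the path. To the electronic barrier is added the change in zero-point energy, the energy that a molecule's vibrations keep even at absolute zero. In electronic energy the barrier is 66.4 kcal/mol, with zero-point energy 65.2 kcal/mol: this step's correction comes to -1.2 kcal/mol. Four in five of 65 counted steps of the class show a correction from -3.2 kcal/mol to -1.1 kcal/mol, median -1.8 kcal/mol; this step's correction lies inside that range. An estimate for a further step of the class: its electronic barrier with 1.8 kcal/mol taken off, give or take 1.4 kcal/mol; at least four counted steps in five bear that out. Applied here the rule yields 64.6 kcal/mol, the calculation 65.2 kcal/mol; that leaves 0.6 kcal/mol, which is inside the margin.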